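The question is which bonds are new in `FC(F)(F)c1ccc([N:4]=[N+:9]=[N-:8])cc1.N#C[CH:6]=[CH2:7]>>N#C[C@@H:6]1[N:4](c2ccc(C(F)(F)F)cc2)[N:9]=[N:8][CH2:7]1`, and between which labelled atoms.

At the reacting atoms the drawing shows an aryl ring on N4, a cyano group and one hydrogen on C6, and two hydrogens on C7.

As drawn, from left to right, this step is a 1,3-dipolar cycloaddition of an azide to an alkene.

The left side holds two molecules. The first, `FC(F)(F)c1ccc([N:4]=[N+:9]=[N-:8])cc1`, is an aryl azide: a benzene ring bears the trifluoromethyl group and, para to it, a chain of three nitrogens, N4, N9 and N8, in which N9 carries a formal positive charge and the terminal N8 a formal negative charge. The second, `N#C[CH:6]=[CH2:7]`, is acrylonitrile, an alkene of two carbons with the cyano group on C6 and a methylene end at C7.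

The right side holds one molecule, `N#C[C@@H:6]1[N:4](c2ccc(C(F)(F)F)cc2)[N:9]=[N:8][CH2:7]1`, with no formal charges. Its five-membered ring is made of N4, N9, N8, C7 and C6, and it has a double bond between N9 and N8.

Two bonds form: N4-C6 joins the nitrogen that bears the aryl ring to the carbon that bears the cyano group, and N8-C7 joins the terminal nitrogen to the methylene end. No bond breaks. C6-C7 drops to a single bond, and N4-N9 drops to a single bond. In the product C6 bears four different substituents, namely hydrogen, the cyano group, N4 and C7, and it is drawn with one configuration.

Each reaction energy is taken between the separate, relaxed molecules of the two sides; both levels are run on one set of geometries, from B3LYP-D3(BJ)/def2-SVP; all energies are electronic energies in the gas phase.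

The reaction energy of this step is -22.3 kcal/mol at B3LYP-D3(BJ)/def2-SVP, -25.5 kcal/mol at ωB97M-V/def2-TZVP: the reaction energy shifts by -3.2 kcal/mol.

For this class (636 counted steps), the shift has a median of -2.8 kcal/mol, eight of ten from -3.9 kcal/mol to -1.6 kcal/mol; among those counted, this step lies inside that span.

For a further step of this class, take 2.8 kcal/mol off its reaction energy at B3LYP-D3(BJ)/def2-SVP to estimate the one at ωB97M-V/def2-TZVP, with a margin of 1.2 kcal/mol, as far as that span reaches from the median; the margin tells how well the one level can stand in for the other in this class, not how accurate either is.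

For this step the rule yields -22.3 kcal/mol less 2.8 kcal/mol, that is -25.1 kcal/mol; the calculation at ωB97M-V/def2-TZVP has -25.5 kcal/mol, 0.4 kcal/mol away, inside the margin.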